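Exam question: for the reaction `COc1cccc([C:9](=[O:8])[N:1](C)[SiH3:4])c1>>COc1cccc(/[C:9]([O:8][SiH3:4])=[N:1]\C)c1`, trace the changing bonds along the path from the reactant end to the product end, locate the transition state and state the barrier.

Start with the drawn reactant, `COc1cccc([C:9](=[O:8])[N:1](C)[SiH3:4])c1`. N1 carries three groups: a methyl group, the silyl group built on Si4, and the carbonyl carbon C9. C9 in turn holds O8 by a double bond and is joined to a benzene ring. That ring bears a methoxy group meta to C9. Si4 holds three hydrogens and, besides them, only N1. O8 is bonded to C9 alone. The atoms O8, C9, N1 and Si4 form a chain in that order.

In the drawn product, `C/[N:1]=[C:9](/[O:8][SiH3:4])c1cccc(OC)c1`, Si4 stands on O8, N1 keeps its methyl group and C9 keeps the ring. Reading the two structures against each other, Si4-O8 forms and Si4-N1 breaks. C9-O8 drops to a single bond and N1-C9 rises to a double bond. The ring and its methoxy group are drawn alike on both sides.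

The step drawn here, read from left to right, is a 1,3-shift of a silyl group from nitrogen to oxygen. The path has a single stage.

The bonds to watch along the path are Si4-O8 and Si4-N1. Two conventions hold for the numbers that come next: the bond orders are of Wiberg's kind, in the IAO basis, and unless something else is named, an energy here is an electronic energy at B3LYP-D3(BJ)/def2-SVP in the gas phase, and a barrier is counted from the minimum at the reactant end of the path.

Take Si4, N1 and O8 as they stand near the reactant end of the path. 2% into the stretch of the path in which the bonds change, the electronic energy at B3LYP-D3(BJ)/def2-SVP in the gas phase stands at 1.4 kcal/mol above the minimum at the reactant end of the path; Si4-O8 is 2.42 Å long (bond order 0.12), Si4-N1 is 1.81 Å long (0.77).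

Where does the transition state lie? The transition state lies at 48% of the stretch of the path in which the bonds change. Judged by how far the bond changes have come at the transition state, 53% on average (under 40% early, over 60% late), the transition state is central; the per cent of the stretch says where it lies on the way, which is another measure.

How high does the path climb at that transition state? The silyl shift has an 11.2 kcal/mol barrier in electronic energy above the minimum at the reactant end of the path at B3LYP-D3(BJ)/def2-SVP in the gas phase. Beside it stands a 9.7 kcal/mol barrier in electronic energy above the minimum at the reactant end of the path at ωB97M-V/def2-TZVP//B3LYP-D3(BJ)/def2-SVP in the gas phase.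

How long are Si4-O8 and Si4-N1, and what bond orders do they have, right next to the transition state? 50% into the stretch of the path in which the bonds change, the electronic energy at B3LYP-D3(BJ)/def2-SVP in the gas phase stands at 11.2 kcal/mol above the minimum at the reactant end of the path; Si4-O8 is 1.90 Å long (bond order 0.49), Si4-N1 is 2.02 Å long (0.45).

At 50% of that stretch the path is not yet at its end: the energy there lies 6.4 kcal/mol above the minimum at the product end of the path. The calculation gives a reaction energy of 4.8 kcal/mol in electronic energy between the minima at the two ends of the path at B3LYP-D3(BJ)/def2-SVP in the gas phase.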